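`CC(C)(C)/[CH:6]=[CH:1]\[CH2:7][N:5]=[N+:3]=[N-:4]`

What does changing the tert-butyl group to a 2-furyl group do to this azide shift?

The single change sits on C6: one member carries a tert-butyl group there, the other a 2-furyl group, and every other atom stays as it was. Here is the tert-butyl member, `CC(C)(C)/[CH:6]=[CH:1]\[CH2:7][N:5]=[N+:3]=[N-:4]>>CC(C)(C)[C@H:6]([CH:1]=[CH2:7])[N:4]=[N+:3]=[N-:5]`, and here is the 2-furyl member, `c1coc(/[CH:6]=[CH:1]\[CH2:7][N:5]=[N+:3]=[N-:4])c1>>c1coc([C@@H:6]([N:4]=[N+:3]=[N-:5])[CH:1]=[CH2:7])c1`.

Read the labels slowly. In each reactant the azide chain of N5, N3 and N4 hangs on C7 through N5, C7 is joined to C1, and a double bond links C1 to C6. In each product the same chain hangs on C6 through N4, and the double bond lies between C1 and C7. As drawn, N4-C6 forms and N5-C7 breaks. Along the carbon chain, C7-C1 rises to a double bond and C1-C6 drops to a single bond. The varied group stands directly on C6, an atom that gains a bond. The bond that breaks sits at C7, two bonds away from C6.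

That leaves three questions. How high is the barrier for each member? How far has each of the two bonds come at the transition state? And where does the step end?

Begin with the energies. What follows is electronic energy at ωB97M-V/def2-TZVP on geometries from B3LYP-D3(BJ)/def2-SVP in the gas phase wherever nothing else is named, with each barrier counted from the reactant at its lowest located minimum. In the calculation, going from the tert-butyl member to the 2-furyl member raises the barrier in electronic energy above the reactant at its lowest located minimum at ωB97M-V/def2-TZVP//B3LYP-D3(BJ)/def2-SVP in the gas phase by 2.9 kcal/mol, from 26.4 kcal/mol to 29.3 kcal/mol. A second pair of barriers stands beside these: the barrier in electronic energy above the reactant at its lowest located minimum at B3LYP-D3(BJ)/def2-SVP in the gas phase for the tert-butyl member, 24.3 kcal/mol, is lower than that for the 2-furyl member, 26.6 kcal/mol.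

Now look at each transition state. Bond orders are Wiberg bond orders in the IAO basis and charges are IAO charges, at B3LYP-D3(BJ)/def2-SVP. The bond to ask about at the start is N4-C6, the one that forms on the carbon carrying the new group, and with it the atoms around the chain: the two members are about the same in the share of its change in bond order that N4-C6 has made, the charge on N4, the charge on N5 and the charge on C7, all at the transition state. Next comes N5-C7, at the other end of the chain, where the computed structures give this contrast: the share of its change in bond order that N5-C7 has made at the transition state of the 2-furyl member, 73%, is larger than that at the transition state of the tert-butyl member, 61%. Within each member, N5-C7 is further along than N4-C6 at the transition state of the tert-butyl member, and at the transition state of the 2-furyl member, N5-C7 is further along than N4-C6.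

Now take the carbon that carries the group. In the calculation, the charge on C6 at the transition state of the tert-butyl member, -0.02 e, is more positive than that at the transition state of the 2-furyl member, -0.05 e. As for the place of the saddle point along the path, the transition state is central in both members.

The end of the step remains, with the two products beside their reactants: the reaction energy in electronic energy between the separate, relaxed molecules of the two sides at ωB97M-V/def2-TZVP//B3LYP-D3(BJ)/def2-SVP in the gas phase for the 2-furyl member, 3.9 kcal/mol, is higher than that for the tert-butyl member, -4.3 kcal/mol.

Does the share of N5-C7 go along with the barrier in this pair?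

In this pair the lower barrier in electronic energy above the reactant at its lowest located minimum at ωB97M-V/def2-TZVP//B3LYP-D3(BJ)/def2-SVP in the gas phase goes with the smaller share of its change in bond order that N5-C7 has made at the transition state.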